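`c1ccc(-[c:1]2nc[cH:6][n:2][n:4]2)cc1.CS[C:5]#[CH:3]`

C1-C3 and C6-C5 have to form, and C1-N4 and N2-C6 have to break, in this reaction: `c1ccc(-[c:1]2nc[cH:6][n:2][n:4]2)cc1.CS[C:5]#[CH:3]>>CS[c:5]1[cH:6]cn[c:1](-c2ccccc2)[cH:3]1.[N:2]#[N:4]`. The step drawn here, read from left to right, is a Diels-Alder reaction of a triazine or pyridazine with an alkyne in which dinitrogen leaves in the same kinetic step. From the saddle point the path followed at this level leads down to the aromatic ring and dinitrogen and passes the bicyclic adduct's geometry without stopping at a minimum. The triazine `c1ccc(-[c:1]2nc[cH:6][n:2][n:4]2)cc1` is a six-membered ring of three nitrogen atoms and three carbon atoms. N2 and N4 are neighbours in that ring. N4 is bonded to C1, which carries the phenyl group, and N2 is bonded to C6, which carries a hydrogen. The other two ring atoms, an unlabelled nitrogen bonded to C1 and an unlabelled carbon bonded to C6, link C1 and C6 along the opposite edge of the ring. The alkyne `[CH:3]#[C:5]SC` has its triple bond between C3 and C5. C3 carries a hydrogen, and C5 carries a sulfur atom with a methyl group on it. The two ends of the alkyne are matched to the triazine as drawn: C3 goes to the phenyl-bearing C1, and C5 goes to C6. The two ring breaks cut N2 and N4 out as a bonded pair, and they leave as dinitrogen, `N#N`. New in `CS[c:5]1[cH:6]cn[c:1](-c2ccccc2)[cH:3]1` is a pyridine ring, with one nitrogen among its six atoms and C3 and C5 built in between C1 and C6. C1 now bears the phenyl group beside the ring nitrogen, C3 and C6 each bear a hydrogen, and C5, across the ring from the nitrogen, bears the methylthio group. Both barriers count from the separated molecules, at B3LYP-D3(BJ)/def2-SVP in the gas phase, with geometries and harmonic frequencies of that level; in this class two molecules meet at the saddle point. At absolute zero the vibrations still hold energy, the zero-point energy; its change up to the saddle point corrects the electronic barrier. In electronic energy the barrier is 19.2 kcal/mol, with zero-point energy 19.7 kcal/mol: this step's correction comes to +0.5 kcal/mol. Among 40 steps of this class the correction runs from +0.4 kcal/mol to +1.1 kcal/mol in four cases of five, with +0.7 kcal/mol as its median; the step told here lies inside that range. A margin of 0.4 kcal/mol around the electronic barrier plus 0.7 kcal/mol took in at least four in five of these steps: keep it for a further step. For this step the sum is 19.9 kcal/mol, the computed barrier 19.7 kcal/mol: a gap of 0.2 kcal/mol, inside the margin.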